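`O=[C:8]1[CH:7]=[C:9](Cl)[C@@H:5]1c1ccco1`

Look at the four-membered ring first, the way you would on a reaction scheme. It holds a carbonyl group and one carbon-carbon double bond. The carbonyl carbon is C8. Its two ring neighbours are C7, which bears only a hydrogen, and C5, the saturated ring carbon. C5 carries a hydrogen and a furan ring, attached through the furan carbon next to oxygen, and it is a stereocentre as drawn. C9 sits between C7 and C5 and carries the chlorine, so the halogen stands right next to the carbon with the furan on it.

The drawn reaction is `O=[C:8]1[CH:7]=[C:9](Cl)[C@@H:5]1c1ccco1>>O=[C:8]=[CH:7]/[C:9](Cl)=[CH:5]/c1ccco1`. As drawn, from left to right, this step is an electrocyclic ring opening of a cyclobutenone to a vinylketene.

Reading the two sides against each other, C8-C5 breaks. C9-C5 rises to a double bond, C8-C7 rises to a double bond and C7-C9 drops to a single bond. The carbonyl oxygen stays on C8, which ends up as the middle carbon of the ketene. The chlorine stays on C9 and the furan ring stays on C5, so both groups end up on the new double bond, one at each end. Nothing outside the ring changes its connections. Anyone planning a synthesis around this ring wants to know how hard it is to open, and how the bond changes are spread along the way.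

The forecaster reasoned that the furan ring would turn into conjugation with the forming C9-C5 double bond as the ring opened. It reasoned that this group should help carry the partial positive charge building at C5, and it expected a barrier somewhat lower than in the unsubstituted ring. The forecaster thought the chlorine on C9 would change the barrier only slightly. The forecaster pictured the transition state with C8-C5 stretched to an intermediate length, and it concluded that the transition state would be central. It also expected one concerted stage with a single transition state, and it expected no intermediate and no shoulder on the way.

Now the calculation. Unless something else is named, an energy here is an electronic energy at B3LYP-D3(BJ)/def2-SVP in the gas phase, and a barrier is counted from the minimum at the reactant end of the path. The bond orders are of Wiberg's kind, in the IAO basis and the charges are IAO charges. The bond to watch along the path is C8-C5, the one that breaks.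

Start with the distance between C8 and C5 and the order of the bond joining them. 3% into the stretch of the path in which the bonds change, the electronic energy at B3LYP-D3(BJ)/def2-SVP in the gas phase stands at 6.0 kcal/mol above the minimum at the reactant end of the path; C8-C5 is 1.67 Å long (bond order 0.81).

Where along the path is the top of the climb? The transition state lies at 55% of the stretch of the path in which the bonds change. The same two carbons are the thing to read at that top. 55% into the stretch of the path in which the bonds change, the electronic energy at B3LYP-D3(BJ)/def2-SVP in the gas phase stands at 16.6 kcal/mol above the minimum at the reactant end of the path; C8-C5 is 2.11 Å long (bond order 0.39).

The calculation's barrier comes out as a 16.6 kcal/mol barrier in electronic energy above the minimum at the reactant end of the path at B3LYP-D3(BJ)/def2-SVP in the gas phase. Right beside it stands a 22.1 kcal/mol barrier in electronic energy above the minimum at the reactant end of the path at ωB97M-V/def2-TZVP//B3LYP-D3(BJ)/def2-SVP in the gas phase. On the height of the climb, the blind forecast of 26.0 kcal/mol for the barrier in electronic energy above the minimum at the reactant end of the path at B3LYP-D3(BJ)/def2-SVP in the gas phase was 9.4 kcal/mol too high.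

For the breaking bond, C8-C5 reaches half of its change at 51% of the stretch of the path in which the bonds change. The blind forecast that the transition state would be central holds: judged by how far the bond changes have come, the transition state is central. As to how the path is built, the forecast that the path would run in one stage holds: along the path the bonds change in one stage.

One more stop remains, at the same bond, on the other side of the top. 97% into the stretch of the path in which the bonds change, the electronic energy at B3LYP-D3(BJ)/def2-SVP in the gas phase stands at 6.9 kcal/mol above the minimum at the reactant end of the path; C8-C5 is 2.50 Å long (bond order 0.09). The point at 97% of that stretch is not the path's end: its energy stands 14.4 kcal/mol above the minimum at the product end of the path. The full step has a reaction energy of -7.5 kcal/mol in electronic energy between the minima at the two ends of the path at B3LYP-D3(BJ)/def2-SVP in the gas phase.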